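The reaction as drawn is `Clc1ccccc1/[CH:4]=[CH:3]/[CH2:8][N:2]=[N+:6]=[N-:9]>>Clc1ccccc1[C@H:4]([N:9]=[N+:6]=[N-:2])[CH:3]=[CH2:8]`, and at its reacting atoms the reactant carries a phenyl ring on C4, with chlorine ortho to the point of attachment, and an azide group on C8. As drawn, from left to right, this step is a [3,3]-sigmatropic shift of an allylic azide (Winstein rearrangement). In the reactant, C4 and C3 share a trans double bond, each of them holds one hydrogen, and C3 is joined by a single bond to the methylene carbon C8. The azide chain runs N2, N6, N9, with N2 bonded to C8, a formal positive charge on N6 and a formal negative charge on the terminal N9. The bond N9-C4 forms and the bond N2-C8 breaks. C3-C4 drops to a single bond, and C8-C3 rises to a double bond. In the product, C4 bears the aryl ring, one hydrogen, C3 and N9, and it is a stereocentre drawn with one configuration. C3 and C8 make up a terminal vinyl group. The azide chain now runs from N9, bonded to C4, through N6 to N2, the terminal atom, which carries the formal negative charge. The zero of every barrier is the reactant at its lowest located minimum; the level is B3LYP-D3(BJ)/def2-SVP throughout, and the kind of energy is electronic; a solvent model enters by single points alone, on the geometries optimised in the gas phase. This step's barrier stands at 25.3 kcal/mol in the gas phase and at 24.2 kcal/mol in a conductor-like polarizable continuum model of toluene; that makes a shift of -1.1 kcal/mol. Taking the 140 counted steps of the class together, this change of medium moves the barrier by -0.9 kcal/mol in the median; -1.4 kcal/mol to -0.4 kcal/mol covers eight of ten steps; this step, itself counted, lies within that span. Turning to a further step of this class, to get the barrier in the conductor-like model of toluene, take 0.9 kcal/mol off the one in the gas phase, the margin being 0.5 kcal/mol, the span's greatest distance from the median; the margin tells how well the one medium's barrier can stand in for the other's, nothing on the continuum model's accuracy; more than half of the median shift is margin here (0.5 kcal/mol of 0.9 kcal/mol): the direction carries to a further step, the size much less so. For the step at hand, 25.3 kcal/mol less 0.9 kcal/mol gives 24.4 kcal/mol; computed in the conductor-like model of toluene, the barrier is 24.2 kcal/mol; the gap, 0.2 kcal/mol, lies inside the margin; the barrier in the gas phase, left as it is, lies 1.1 kcal/mol from the value computed in the conductor-like model of toluene.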